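Student: Which bonds are gone and which are new when this ring gives off dinitrogen?

Tutor: Begin with the groups on and beside the reacting atoms in the reaction as drawn, `C[C@H:1]1[CH:2]=[C:7](c2ccccc2)[CH2:5][N:4]=[N:8]1>>C/[CH:1]=[CH:2]/[C:7](c1ccccc1)=[CH2:5].[N:4]#[N:8]`: C1 carries a methyl group and a hydrogen, C5 is a methylene carbon, and C7, bonded to C5, carries a phenyl group. The step drawn here, read from left to right, is a retro-Diels-Alder loss of dinitrogen from a 3,6-dihydropyridazine to a diene. On the left stands one molecule, a six-membered ring with two adjacent nitrogen atoms and a carbon-carbon double bond. Inside it, N8 is bonded to C1, N4 is bonded to C5, and N4 and N8 share a double bond. C1 is a stereocentre, and C2, with one hydrogen of its own, is bonded to C1 and double-bonded to C7. On the right stand two molecules: an open-chain diene bearing the phenyl group, and dinitrogen, made of N4 and N8. C1-N8 breaks, and C5-N4 breaks. C1-C2 rises to a double bond, with the methyl group and C7 drawn trans across it. C7-C5 rises to a double bond, with C5 as the methylene end of the diene. C2-C7 drops to a single bond. N4-N8 rises to a triple bond. The stereocentre at C1 is gone on the right.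

The energies are electronic, in the gas phase; the geometries come from B3LYP-D3(BJ)/def2-SVP and stay the same at both levels; reaction energies are differences between the separate, relaxed molecules of the two sides. This step's reaction energy is -36.2 kcal/mol at M06-2X/def2-TZVP and -35.2 kcal/mol at ωB97M-V/def2-TZVP: a shift of +1.0 kcal/mol. In this class, with 345 steps counted, the shift has a median of +1.1 kcal/mol, eight of ten from +0.6 kcal/mol to +1.8 kcal/mol; this step, one of those counted, lies inside that span. Given a further step of the class, the estimate of the reaction energy at ωB97M-V/def2-TZVP is the value at M06-2X/def2-TZVP plus 1.1 kcal/mol, usually to within 0.7 kcal/mol, as far as that span reaches from the median; such a margin covers the move from one level to the other and says nothing of the error left at the second. Worked on this step, -36.2 kcal/mol plus 1.1 kcal/mol makes -35.1 kcal/mol; the calculation at ωB97M-V/def2-TZVP has -35.2 kcal/mol; the two values lie 0.1 kcal/mol apart, inside the margin.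

How often such an estimate holds was counted on some computed cases of the class; for further cases it may hold less often.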